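The azide `COC(=O)[N:5]=[N+:2]=[N-:4]` carries a methoxycarbonyl group on N5, the nitrogen at one end of its chain of three nitrogen atoms. N2, in the middle of the chain, bears the formal positive charge, and N4, at the other end, bears the formal negative charge. N5 is doubly bonded to N2, and N2 is doubly bonded to N4. In the partner `C1CC1[CH:1]=[CH2:3]` a cyclopropyl ring sits on C1, the inner carbon of the double bond, and C3 is a methylene end that carries two hydrogen atoms and nothing else. N5 and C1 are thus the two reacting atoms that bear groups, while N4 and C3 bear none.

The step under discussion is `COC(=O)[N:5]=[N+:2]=[N-:4].C1CC1[CH:1]=[CH2:3]>>COC(=O)[N:5]1[N:2]=[N:4][CH2:3][C@H:1]1C1CC1`. As drawn, from left to right, this step is a 1,3-dipolar cycloaddition of an azide to an alkene.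

Two bonds form, N5-C1 and N4-C3. N5-N2 drops to a single bond, and C1-C3 drops to a single bond. N2-N4 is drawn double on both sides of the arrow. The product has a ring of five atoms. Within that ring N2 stands between N5 and N4, and C3 links N4 to C1. The methoxycarbonyl group stays on N5 and the cyclopropyl ring stays on C1, and both groups are drawn intact on the two sides of the arrow.

The drawing leaves open the place of the transition state and its height, and these are matters for the calculation. What follows is electronic energy at B3LYP-D3(BJ)/def2-SVP in the gas phase, with each barrier counted from the complex of the two partners, wherever nothing else is named. Bond orders are Wiberg bond orders in the IAO basis. The path has a single stage.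

Where on that path does the transition state lie? The transition state comes at 43% of the stretch of the path in which the bonds change. How high does it stand? The saddle point carries a barrier of 17.8 kcal/mol at B3LYP-D3(BJ)/def2-SVP in the gas phase, in electronic energy, above the complex of the two partners. Beside that value stands a barrier of 23.0 kcal/mol at ωB97M-V/def2-TZVP//B3LYP-D3(BJ)/def2-SVP in the gas phase, in electronic energy, above the complex of the two partners. Is the transition state early or late? At the transition state the two forming bonds stand, on average, at 35% of their change in bond order; under 40% counts as early and over 60% as late, so it is early; the per cent of the stretch measures something else, the place on the way.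

At the transition state itself, the atom pairs to look at are N5 with C1 and N4 with C3: the point at 43% of the stretch of the path in which the bonds change has an electronic energy at B3LYP-D3(BJ)/def2-SVP in the gas phase of 17.8 kcal/mol above the complex of the two partners, with 2.25 Å for N5-C1 (bond order 0.26), 2.06 Å for N4-C3 (0.42). Then, for N5-C1 and N4-C3, the point at 76% of that stretch has an energy of 5.1 kcal/mol, with 1.95 Å for N5-C1 (bond order 0.62), 1.59 Å for N4-C3 (0.88).

At 76% of that stretch the path is not yet at its end: the energy there lies 28.9 kcal/mol above the minimum at the product end of the path. The calculation gives a reaction energy of -23.8 kcal/mol at B3LYP-D3(BJ)/def2-SVP in the gas phase, in electronic energy, between the minima at the two ends of the path.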